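`COc1ccc([CH:1]=[N+:4]=[N-:6])cc1.Br[C:3]#[CH:8]>>COc1ccc([C@@H:1]2[N:4]=[N:6][CH:8]=[C:3]2Br)cc1`

`COc1ccc([CH:1]=[N+:4]=[N-:6])cc1.C[C:3]#[CH:8]>>COc1ccc([C@H:1]2[N:4]=[N:6][CH:8]=[C:3]2C)cc1`

As drawn, from left to right, either reaction is a 1,3-dipolar cycloaddition of a diazo compound to an alkyne.

The single change between the two structures is the group on C3: a bromine atom in the bromo member, a methyl group in the methyl member. The diazo partner is the same in both: a benzene ring with a methoxy group para to the diazo carbon C1, which carries one hydrogen and is joined to N4, and N4 to the terminal N6. N4 bears the formal positive charge and N6 the negative one. The alkyne is bromoethyne in the bromo member and propyne in the methyl member; in each, C3 is triply bonded to C8, and C8 carries a hydrogen. Two bonds form, C1-C3 and N6-C8, and no bond is drawn as breaking. C1-N4 drops to a single bond. C3-C8, triple in the alkyne, stands as a double bond in the product. The changed group sits directly on a reacting atom: C3 gains the bond to C1 and keeps the group. Each product is a five-membered ring of C1, N4, N6, C8 and C3, with double bonds between N4 and N6 and between C3 and C8. C1 is the ring's one saturated carbon, holding the methoxyphenyl group and a hydrogen.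

No lower barrier is named where the two lie within 1.0 kcal/mol; one set of geometries, from B3LYP-D3(BJ)/def2-SVP, serves both levels; the zero of both barriers is the separated molecules; the barriers are told in electronic energy, in the gas phase. The bromo member comes to a barrier of 17.8 kcal/mol at B3LYP/def2-SVP, the methyl member to one of 21.2 kcal/mol; between the two lies a gap of 3.4 kcal/mol, the bromo member being the lower. The bromo member's barrier stands at 10.1 kcal/mol and the methyl member's at 13.9 kcal/mol at B3LYP-D3(BJ)/def2-SVP; the gap is 3.8 kcal/mol, and the lower barrier is the bromo member's. With the change of level the bromo member's barrier moves by -7.7 kcal/mol and the methyl member's by -7.3 kcal/mol; the methyl member's barrier less the bromo member's makes a gap of +3.4 kcal/mol before the change and of +3.8 kcal/mol after, a move of 0.4 kcal/mol. Among 327 counted pairs that 313 reactions of the class form, the same change of level moves a barrier by 6.9 kcal/mol in the median and a pair's gap by 0.7 kcal/mol, sizes without sign; eight of ten gaps move by 1.8 kcal/mol or less; counted over the 238 pairs whose gap is called at B3LYP/def2-SVP: the same order at B3LYP-D3(BJ)/def2-SVP in 184, the other order in 11, too close to call in 43; this pair is among those counted. Should a further pair of this class come up, take the gap at B3LYP/def2-SVP as the estimate of the gap at B3LYP-D3(BJ)/def2-SVP, usually to within 1.8 kcal/mol; a barrier by itself moves by 6.9 kcal/mol in the median, at least twice as far as a gap (0.7 kcal/mol); how true either level is lies outside these numbers. Here the gap moves by 0.4 kcal/mol and so lies within the 1.8 kcal/mol that eight of ten keep; and the order stands: the lower barrier is the bromo member's at B3LYP/def2-SVP and at B3LYP-D3(BJ)/def2-SVP.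

How often such an estimate holds was counted on some computed cases of the class; for further cases it may hold less often.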